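Two bonds have to be made in `CCOc1cccc([C:9]#[N+:5][S-:4])c1.Br[C:1]#[CH:2]>>CCOc1cccc(-[c:9]2[n:5][s:4][c:1](Br)[cH:2]2)c1`: C9-C2 forms and S4-C1 forms, no bond breaks outright, and C9-N5 and C2-C1, each drawn as a triple bond in the reactants, become bonds of a new ring. The first reactant, `CCOc1cccc([C:9]#[N+:5][S-:4])c1`, carries a chain of three atoms on a benzene ring. C9 is the carbon end of this chain, N5 is its centre and S4 is its other end. As drawn, C9 is triply bonded to N5, N5 bears a formal positive charge and S4 a formal negative charge. C9 has the benzene ring as its one substituent, and S4 has none. An ethoxy group stands on that benzene ring, meta to the carbon that holds C9, and is two ring bonds away from that carbon. The second reactant, `[CH:2]#[C:1]Br`, is bromoethyne, a molecule of two carbons. C1 bears the bromine and C2 the hydrogen, and these are the only substituents on the two reacting carbons. The product, `CCOc1cccc(-[c:9]2[cH:2][c:1](Br)[s:4][n:5]2)c1`, is an isothiazole, and its five-membered ring holds one nitrogen, one sulfur and three carbons. Around this ring the atoms run C9, N5, S4, C1, C2 and back to C9. The bromine stays on C1, which now stands next to S4. The hydrogen stays on C2, between C1 and C9. The ethoxyphenyl group stays on C9, next to N5, and the ethoxy group keeps its meta position on the benzene ring. N5 and S4 carry no substituent in the product, and the formal charges of the first reactant are gone from the drawn structure.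

This reaction's class has a card, which rests on 41 reactions of our own computing; each is, as drawn, a 1,3-dipolar cycloaddition of a nitrile sulfide to an alkyne, and has a path that joins its two ends; all of them are computed here along the path that bonds the substituted carbon of the alkyne to the sulfur end of the dipole, and pair a nitrile sulfide with a terminal alkyne; the card was counted without this reaction, of which the same holds. At ωB97M-V/def2-TZVP//B3LYP-D3(BJ)/def2-SVP in the gas phase, all energies are electronic; a barrier counts from the separated molecules. Eight of ten barriers of the card lie between 5.6 kcal/mol and 11.5 kcal/mol; the median, 8.4 kcal/mol, is the estimate for this reaction. The card's test on itself: each member is left out in turn and given the median of the others; the mean absolute error is 1.9 kcal/mol, and 44% of the estimates lie within two kcal/mol. This reaction's calculated barrier is 13.0 kcal/mol. That lies over the upper end of the span of the card's middle eight tenths. The estimate missed by 4.6 kcal/mol, too low; that is larger than the card's mean error of 1.9 kcal/mol. At the saddle point, for C9-C2 the card's middle eight tenths run from 2.16 Å to 2.36 Å; the median of all, 2.24 Å, is the estimate; the calculated length, 2.33 Å, lies 0.09 Å from it; for S4-C1 the card's middle eight tenths run from 2.71 Å to 3.32 Å; the median of all, 2.85 Å, is the estimate; the calculated length, 2.76 Å, lies 0.09 Å from it. Which of the two forming bonds is the longer, the estimate has right: S4-C1. By how far its bonds have changed, this is an early transition state.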